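`Cl[C:2]#[N+:1][N-:4]c1ccccc1.Fc1cccc([C:8]#[CH:9])c1>>Fc1cccc(-[c:8]2[c:2](Cl)[n:1][n:4](-c3ccccc3)[cH:9]2)c1`

`Cl[C:2]#[N+:1][N-:4]c1ccccc1.COC(OC)[C:8]#[CH:9]>>COC(OC)[c:8]1[c:2](Cl)[n:1][n:4](-c2ccccc2)[cH:9]1`

One class holds both reactions shown: taken from left to right as drawn, either one is a 1,3-dipolar cycloaddition of a nitrile imine to an alkyne.

The 3-fluorophenyl member and the dimethoxymethyl member start from the same nitrile imine, `Cl[C:2]#[N+:1][N-:4]c1ccccc1`: chlorine on C2, C2 triple-bonded to N1, positive formal charge on N1, negative formal charge on N4, phenyl ring on N4. Each also has a terminal alkyne on the left-hand side, C8 triple-bonded to C9, with hydrogen on C9. The right-hand side of each is one molecule, a five-membered ring running C8, C2, N1, N4, C9 and closing back on C8. Two new bonds in both: C2-C8 forms and N4-C9 forms. No pair of bonded atoms comes apart, so nothing breaks outright. What is gone are the drawn triple bonds between C2 and N1 and between C8 and C9, both now ring bonds, and the formal charges on N1 and N4.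

The changed group is the substituent on C8. In the 3-fluorophenyl member it is a benzene ring joined to C8 through one ring carbon, with fluorine meta to that join. In the dimethoxymethyl member it is a single carbon joined to C8 and bearing hydrogen and two methoxy groups. On the left-hand side C8 is an alkyne carbon; on the right-hand side it is a ring carbon bonded to C2 and C9. On both sides the group sits directly on C8, an atom whose bonds change. The fluorine and the two oxygens stand further off, on no such atom.

The structures of reactants and products were optimised once, at B3LYP-D3(BJ)/def2-SVP, and both levels use them; only the level changes; the reaction energies stay electronic and in the gas phase; for both members the reaction energy is taken between the separate, relaxed molecules of the two sides, right-hand side less left-hand side; which member has the lower, that is the more negative, reaction energy is said only for differences above 1.0 kcal/mol.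

Taken at B3LYP/def2-SVP, the reaction energy is -104.9 kcal/mol in the 3-fluorophenyl member's case and -108.4 kcal/mol in the dimethoxymethyl member's: the dimethoxymethyl member is lower in reaction energy by 3.5 kcal/mol.

The reaction energies at B3LYP-D3(BJ)/def2-SVP are -113.1 kcal/mol (the 3-fluorophenyl member) and -116.1 kcal/mol (the dimethoxymethyl member); the dimethoxymethyl member's reaction energy is the lower of the two, by 3.0 kcal/mol.

The dimethoxymethyl member's reaction energy less the 3-fluorophenyl member's equals the energy of an exchange on paper, in which the dimethoxymethyl member's reaction runs forwards and the 3-fluorophenyl member's backwards.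

From B3LYP/def2-SVP to B3LYP-D3(BJ)/def2-SVP, -8.2 kcal/mol is the shift of the 3-fluorophenyl member's reaction energy and -7.7 kcal/mol that of the dimethoxymethyl member's; with its sign, the difference is -3.5 kcal/mol before and -3.0 kcal/mol after the change, 0.5 kcal/mol apart.

In this class, where 114 pairs of 136 reactions are counted, 0.5 kcal/mol is the median size of a difference's change, 7.9 kcal/mol that of a reaction energy's shift; in eight pairs out of ten the change is 1.4 kcal/mol or less; ranking is possible at B3LYP/def2-SVP for 94 pairs: at B3LYP-D3(BJ)/def2-SVP the ranking comes out the same in 85, opposite in none, too close to call in 9; this pair was itself counted.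

Given a further pair from this class, take the difference as it stands at B3LYP/def2-SVP and use that value at B3LYP-D3(BJ)/def2-SVP: eight pairs out of ten stay within 1.4 kcal/mol; of the 94 ranked pairs the ranking survives in 85; one reaction energy alone shifts by 7.9 kcal/mol in the median, at least double the 0.5 kcal/mol of a difference; the accuracy of either level is not what these counts test.

Carried over unchanged, this pair's difference would be off by 0.5 kcal/mol, within the 1.4 kcal/mol allowed; at B3LYP/def2-SVP as at B3LYP-D3(BJ)/def2-SVP, the lower reaction energy belongs to the dimethoxymethyl member.

How often such an estimate holds was counted on some computed cases of the class; for further cases it may hold less often.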